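`COC(=O)[N:3]=[N+:5]=[N-:1].c1coc(C[C:2]#[CH:4])n1>>COC(=O)[n:3]1[n:5][n:1][c:2](Cc2ncco2)[cH:4]1`

`COC(=O)[N:3]=[N+:5]=[N-:1].COCC[C:2]#[CH:4]>>COCC[c:2]1[n:1][n:5][n:3](C(=O)OC)[cH:4]1`

The two reactions shown share their class: either one, taken from left to right as drawn, is a 1,3-dipolar cycloaddition of an azide to an alkyne.

Same in both reactions: the azide on the left-hand side, a chain of three nitrogens with a methoxycarbonyl group on N3, N5 in the middle and N1 at the free end. Its partner in each case is a terminal alkyne. C4 is the end carbon and carries a hydrogen; C2 is the inner carbon and carries a methylene. In the oxazol-2-yl member the oxazol-2-yl group stands on that methylene, joined through the ring carbon between the ring oxygen and the ring nitrogen. In the methoxymethyl member the methoxymethyl group stands there. That is the one change between the members.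

Right-hand side, each reaction: one molecule, with a five-membered ring made of N3, N5, N1, C2 and C4. Two new bonds close the ring: N3-C4 forms and N1-C2 forms. Nothing is cut off as drawn, and no atom leaves. C4-C2 is a triple bond on the left and a ring bond on the right; N3-N5 and N5-N1 are drawn double on the left and are ring bonds on the right.

Where the changed group sits: further off, on neither C2 nor C4 and on no azide nitrogen. One methylene lies between it and C2 on both sides, with C2 an alkyne carbon on the left and a ring carbon on the right.

The reaction energies compared are electronic ones, for the gas phase; reactants and products keep the structures optimised at B3LYP-D3(BJ)/def2-SVP, at whichever level their energy is computed; for both members the reaction energy is taken between the separate, relaxed molecules of the two sides, right-hand side less left-hand side; a difference of 1.0 kcal/mol or less is too close to call; above that, the lower reaction energy is the more negative or less positive one.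

At B3LYP-D3(BJ)/def2-SVP, -71.1 kcal/mol is computed as the reaction energy of the oxazol-2-yl member, -69.7 kcal/mol as that of the methoxymethyl member; the oxazol-2-yl member's reaction energy is the lower of the two, by 1.4 kcal/mol.

At B3LYP-D3(BJ)/def2-TZVP the reaction energy of the oxazol-2-yl member is -62.5 kcal/mol and that of the methoxymethyl member -61.0 kcal/mol: a difference of 1.5 kcal/mol, and the oxazol-2-yl member lies lower.

Subtracting the oxazol-2-yl member's reaction energy from the methoxymethyl member's gives the energy of a formal exchange: the methoxymethyl member's reaction forwards, the oxazol-2-yl member's backwards.

The oxazol-2-yl member's reaction energy shifts by +8.6 kcal/mol between B3LYP-D3(BJ)/def2-SVP and B3LYP-D3(BJ)/def2-TZVP; the methoxymethyl member's shifts by +8.7 kcal/mol; the difference reads +1.4 kcal/mol at B3LYP-D3(BJ)/def2-SVP and +1.5 kcal/mol at B3LYP-D3(BJ)/def2-TZVP and so changes by 0.1 kcal/mol.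

Within the class (697 counted pairs from 504 reactions), the median shift of a reaction energy is 8.3 kcal/mol in size, the median change of a difference 0.5 kcal/mol; eight in ten differences change by 0.9 kcal/mol or less; a lower member is named at B3LYP-D3(BJ)/def2-SVP in 438 pairs; at B3LYP-D3(BJ)/def2-TZVP that member stays lower in 390, gives way in none, and the call is too close in 48; this pair was itself counted for the class.

In the case of one more pair from this class, take the difference at B3LYP-D3(BJ)/def2-TZVP to be its value at B3LYP-D3(BJ)/def2-SVP: within 0.9 kcal/mol of that value eight times out of ten; the ranking is kept in 390 of 438 ranked pairs; a difference changes by 0.5 kcal/mol in the median, a reaction energy on its own shifts by 8.3 kcal/mol: at least twice as much; the accuracy of either level is not what these counts test.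

This pair's own difference changes by 0.1 kcal/mol between the two settings, within the rule's 0.9 kcal/mol; at B3LYP-D3(BJ)/def2-SVP as at B3LYP-D3(BJ)/def2-TZVP, the lower reaction energy belongs to the oxazol-2-yl member.

How often such an estimate holds was counted on some computed cases of the class; for further cases it may hold less often.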